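Let us draw the whole thing on the board: `Cl[C:10]([CH:8]=[C:4]=[O:5])=[O:1].Fc1cc(F)cc([CH:7]=[O:6])c1>>Fc1cc(F)cc([C@@H:7]2[O:1][C:10](Cl)=[CH:8][C:4](=[O:5])[O:6]2)c1`. On the left stands `[O:5]=[C:4]=[CH:8][C:10](=[O:1])Cl`, with chlorine and O1 on C10, a hydrogen on C8, and O5 on C4. Beside it stands an aldehyde, here `[O:6]=[CH:7]c1cc(F)cc(F)c1`. Two bonds form: O1-C7 and C4-O6. The product `O=C1C=C(Cl)O[C@@H](c2cc(F)cc(F)c2)O1` is a six-membered ring.

Now we make one change. We swap the 3,5-difluorophenyl group on C7 for a 1,3-dioxolan-2-yl group, and that gives the aldehyde `[O:6]=[CH:7]C1OCCO1` and the product `[O:5]=[C:4]1[CH:8]=[C:10](Cl)[O:1][C@H:7](C2OCCO2)[O:6]1`. The other partner stays as drawn. The change sits directly on C7, an atom that gains a bond, and C7 is bonded to O6, which gains a bond as well. In the 3,5-difluorophenyl member C7 is bonded to a carbon of the benzene ring; in the 1,3-dioxolan-2-yl member, to the carbon that stands between two oxygens.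

What does this swap do to the barrier? Does it show up at O1-C7, the bond that ends on C7, at C4-O6, or at both? And where does each reaction end?

We agree on terms for the energies: what follows is electronic energy at ωB97M-V/def2-TZVP on geometries from B3LYP-D3(BJ)/def2-SVP in the gas phase wherever nothing else is named, with each barrier counted from the separated molecules. In the calculation, from the 1,3-dioxolan-2-yl member to the 3,5-difluorophenyl member the barrier in electronic energy above the separated molecules at ωB97M-V/def2-TZVP//B3LYP-D3(BJ)/def2-SVP in the gas phase goes up by 1.9 kcal/mol, from 3.3 kcal/mol to 5.2 kcal/mol.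

Next we sketch each transition state. For the language we use there, by bond order is meant the Wiberg bond order in the IAO basis, by charge the IAO charge, at B3LYP-D3(BJ)/def2-SVP. As for the place on the path, the transition state is early in both members.

We begin at C7, where the change sits, and ask how long O1-C7 is in each member and what charge the reacting atoms carry. The two members are about the same in the O1-C7 distance, the charge on O1, the charge on C4, the charge on C7 and the charge on O6, all at the transition state. Then we go across to C4-O6, the bond that ends on O6. C4-O6 at the transition state of the 1,3-dioxolan-2-yl member, 1.86 Å, is longer than that bond at the transition state of the 3,5-difluorophenyl member, 1.76 Å.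

Now we take one member at a time and look at both new bonds. For the 3,5-difluorophenyl member, O1-C7 at the transition state of the 3,5-difluorophenyl member, 2.20 Å, is longer than C4-O6, 1.76 Å, and at the transition state of the 3,5-difluorophenyl member, O1-C7 is less advanced than C4-O6. For the 1,3-dioxolan-2-yl member, C4-O6 at the transition state of the 1,3-dioxolan-2-yl member, 1.86 Å, is shorter than O1-C7, 2.19 Å.

Where does each reaction end? In the computed energies, the reaction energy in electronic energy between the separate, relaxed molecules of the two sides at ωB97M-V/def2-TZVP//B3LYP-D3(BJ)/def2-SVP in the gas phase for the 1,3-dioxolan-2-yl member, -25.4 kcal/mol, is lower than that for the 3,5-difluorophenyl member, -18.2 kcal/mol.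

Does the C4-O6 distance at the transition state go along with the barrier in this pair?

In this pair the lower barrier in electronic energy above the separated molecules at ωB97M-V/def2-TZVP//B3LYP-D3(BJ)/def2-SVP in the gas phase goes with the longer C4-O6 distance at the transition state.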